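The bonds to be made, and those that lose their double character, lie between the labelled atoms of `CC(=O)[N-:6]/[N+:7](C)=[N:4]/C1CC1.C[CH:1]=[CH2:5]>>CC(=O)[N:6]1[N:7](C)[N:4](C2CC2)[CH2:5][C@@H:1]1C`. As drawn, from left to right, this step is a 1,3-dipolar cycloaddition of an azimine to an alkene. The azimine is an open chain of three nitrogens. N6, at one end, carries the formal negative charge and an acetyl group; N7, in the middle, carries the formal positive charge and a methyl group; N4, at the other end, is double-bonded to N7 and bears a cyclopropyl group. Propene offers its double bond between C1, which bears a methyl group and one hydrogen, and C5, a methylene end. N4-C5 forms, joining the cyclopropyl-bearing nitrogen to the methylene end. N6-C1 forms, joining the acetylated nitrogen to the methyl-bearing carbon. N4-N7 drops to a single bond, and C5-C1 drops to a single bond. The product is neutral, with no formal charge on N6 or N7, and its five-membered ring runs N6, N7, N4, C5, C1. C1 is a stereocentre, drawn with a defined configuration. Barriers are told in electronic energy, at B3LYP-D3(BJ)/def2-SVP; barriers are heights above the separated molecules; every structure stays as optimised in the gas phase; a solvent model changes the energy alone. For this step a barrier of 6.7 kcal/mol in the gas phase stands beside one of 10.3 kcal/mol in a conductor-like polarizable continuum model of acetonitrile: a change of +3.6 kcal/mol. Across the 203 steps counted in this class, the shift of the barrier has +4.1 kcal/mol as its median and +1.7 kcal/mol to +6.3 kcal/mol as the span of eight in ten; this step, itself counted, lies within that span. If a further step of this class is in question, the barrier in the conductor-like model of acetonitrile is estimated as the one in the gas phase plus 4.1 kcal/mol; the margin that goes with the estimate is 2.4 kcal/mol, the farthest that the span runs from its median; the margin is on the shift alone, not on how true the continuum model is; more than half of the median shift is margin here (2.4 kcal/mol of 4.1 kcal/mol): the direction carries to a further step, the size much less so. Worked through for this step, 6.7 kcal/mol plus 4.1 kcal/mol equals 10.8 kcal/mol; computed in the conductor-like model of acetonitrile, the barrier is 10.3 kcal/mol; the two lie 0.5 kcal/mol apart, inside the margin; the barrier in the gas phase, left as it is, lies 3.6 kcal/mol from the value computed in the conductor-like model of acetonitrile.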